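Bonds to make and break in `FC(F)(F)/[C:3](=[CH:9]/[C:4](c1ccc(Br)cc1)=[O:7])[O:6][SiH3:8]>>FC(F)(F)[C:3](/[CH:9]=[C:4](/c1ccc(Br)cc1)[O:7][SiH3:8])=[O:6]`: O7-Si8 has to form and O6-Si8 has to break. The step drawn here, read from left to right, is a 1,5-shift of a silyl group between the two oxygens of a silyl enol ether of a 1,3-dicarbonyl compound.

Reactant first, for my own later use. The silyl group, a silicon atom Si8 with three hydrogens on it, sits on O6. O6 is bonded to C3, and C3 also carries a trifluoromethyl group and is double-bonded to C9. C9 is the middle carbon of the chain: it bears one hydrogen and is singly bonded to C4. C4 carries a para-bromophenyl ring and is double-bonded to O7, so that end of the molecule is an aryl ketone. Read along the backbone, the reacting atoms are O6, C3, C9, C4 and O7, an open chain of five atoms, with Si8 on the O6 end.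

Besides the two bonds at silicon, four bonds in the chain change. C4-C9 rises to a double bond. C3-O6 rises to a double bond. O7-C4 drops to a single bond. C9-C3 drops to a single bond. The trifluoromethyl group stays on C3, the para-bromophenyl ring stays on C4, and C9 keeps its hydrogen.

New in the product: Si8 now sits on O7, C3 is the carbonyl carbon of a trifluoromethyl ketone, and C4 bears the silyloxy group and the aryl ring on its new double bond to C9.

Barriers from the reactant at its lowest located minimum, in electronic energy, in the gas phase, on geometries optimised at B3LYP-D3(BJ)/def2-SVP. The barrier of this step: 7.6 kcal/mol at M06-2X/def2-TZVP; 6.7 kcal/mol at ωB97M-V/def2-TZVP; the move, -0.9 kcal/mol. That move has a median of -1.3 kcal/mol in its class (96 steps computed alike) and runs from -1.8 kcal/mol to -0.6 kcal/mol in eight of ten: this step lies inside that span. What to allow for on a next step of this class computed alike: 0.7 kcal/mol around the barrier at M06-2X/def2-TZVP with the class's median added, as in eight of ten or more of these steps. This step's own sum, 6.3 kcal/mol, misses its barrier at ωB97M-V/def2-TZVP by 0.4 kcal/mol: within the allowance; with nothing added the two barriers lie 0.9 kcal/mol apart; this step is one of the 96 steps counted.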